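My starting point is what the forecaster thought on seeing the structures. The forecaster pictured one pericyclic shift in which both bonds would change at once. Let me set the atoms down before I follow that.

The reactant is `CC(C)C/[CH:6]=[CH:4]/[O:9][CH2:5][CH:8]=[CH2:2]`. The product is `CC(C)C[C@@H:6]([CH2:2][CH:8]=[CH2:5])[CH:4]=[O:9]`. I trace the reacting atoms: C6, C4, O9, C5, C8, C2. That makes a ring of six atoms at the transition state, and the path in question takes the chair shape. C6-C2 forms. O9-C5 breaks. C4 ends as the carbon of an aldehyde group. C6 carries the isobutyl group and becomes a stereocentre. Good. That is all the drawing tells me.

Now the reasoning toward the lengths. The forecaster reasoned that the carbon-oxygen bond is weaker and more polarizable than the carbon-carbon bond being made. It expected the breaking bond to be stretched only moderately at the saddle point, while the forming bond should still be long. The forecaster thought the alkyl group on C6 would push the forming bond a little longer than in the unsubstituted parent.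

Then the barrier. The forecaster argued that the ring oxygen should ease the climb, since the developing carbonyl would gain strength along the way. It also reasoned that the chain would have to be folded into the chair, and that the orbitals of both ends would have to align, so the climb should stay considerable despite the driving force it expected.

Finally the position. The forecaster judged that the forming bond would be partway in and that the breaking bond would be only partly extended, so it guessed a transition state neither on the reactant side nor on the product side.

I move on to the calculation, and I take geometry as my opening question. The new carbon-carbon contact comes out with C6-C2 measuring 2.35 Å at the transition state. For this distance, the forecast of 2.30 Å for C6-C2 is 0.05 Å shorter than the calculated value and counts as a hit. Next the ether bond. The optimised structure has O9-C5 measuring 1.92 Å. The forecast of 1.92 Å for O9-C5 is exactly the calculated value and counts as a hit.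

Now the height. I need a convention here: barriers are counted from the reactant at its lowest located minimum; unless something else is named they are given in electronic energy, in the gas phase, at ωB97M-V/def2-TZVP//B3LYP-D3(BJ)/def2-SVP. The climb comes out as a 32.1 kcal/mol barrier in electronic energy above the reactant at its lowest located minimum at ωB97M-V/def2-TZVP//B3LYP-D3(BJ)/def2-SVP in the gas phase. On the energy, the blind forecast of 29.0 kcal/mol for the barrier in electronic energy above the reactant at its lowest located minimum at ωB97M-V/def2-TZVP//B3LYP-D3(BJ)/def2-SVP in the gas phase lies 3.1 kcal/mol under the calculated value.

How far have the bonds come? One definition is needed: by bond order is meant the Wiberg bond order in the IAO basis, by charge the IAO charge, at B3LYP-D3(BJ)/def2-SVP. The computed structure shows a C6-C2 bond order of 0.30 at the transition state and an O9-C5 bond order of 0.44. In the calculation the two forming and breaking bonds have made 42% of their change in bond order on average. As to where the saddle point lies, the blind forecast that the transition state would be central holds: this is a central transition state.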